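Student: In `Cl[B-:8](Cl)([CH2:9][CH:7]=[CH2:4])[N+:5](C1OCCO1)=[CH2:1]>>Cl[B:8](Cl)[N:5](C1OCCO1)[CH2:1][CH2:4][CH:7]=[CH2:9]`, what changes between the two structures, and what margin do I keep on the barrier of a further step of this kind?

Tutor: The bond to make is C4-C1, and the bond to break is C9-B8. The step drawn here, read from left to right, is a transfer of the allyl group from boron to the imine carbon within the adduct of an allylborane with an imine, over a ring of six, giving an aminoborane. In the reactant, B8 bears two chlorine atoms, the methylene carbon C9 and N5, and it carries the formal negative charge. N5 carries the formal positive charge and has a double bond to the methylene carbon C1. Its remaining substituent is a five-membered ring with two oxygens, attached through the carbon that lies between those oxygens. C9 is joined to C7, which has one hydrogen and a double bond to the methylene end C4. C4-C7 drops to a single bond, C7-C9 rises to a double bond, and N5-C1 drops to a single bond. The product has no formal charges: B8 has three bonds, to two chlorines and N5, and N5 carries a four-carbon chain running C1, C4, C7, C9, with C9 as its methylene end. At the saddle point, the ring of the reacting atoms C1, N5, B8, C9, C7 and C4 is a chair.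

The zero of every barrier is the reactant at its lowest located minimum; every barrier here is an electronic energy at B3LYP-D3(BJ)/def2-SVP; every structure stays as optimised in the gas phase; a solvent model changes the energy alone. This step's barrier is 3.8 kcal/mol in the gas phase and 4.5 kcal/mol in a conductor-like polarizable continuum model of acetonitrile; the shift with the change of medium is +0.7 kcal/mol. With 81 steps of this class counted, the shift of the barrier has +2.1 kcal/mol as its median and +0.9 kcal/mol to +3.2 kcal/mol as the span of eight in ten; this step is one of the counted; it lies below that span. If a further step of this class is in question, its barrier in the gas phase plus 2.1 kcal/mol stands for the one in the conductor-like model of acetonitrile, plus or minus 1.2 kcal/mol, the farthest that the span runs from its median; the margin tells how well the one medium's barrier can stand in for the other's, nothing on the continuum model's accuracy; the margin of this class is larger than half of its median shift (1.2 kcal/mol against 2.1 kcal/mol): in eight of ten counted steps the barrier shifts the same way, by +0.9 kcal/mol at one end and +3.2 kcal/mol at the other. This step's barrier by the rule is 3.8 kcal/mol plus 2.1 kcal/mol, which is 5.9 kcal/mol; in the conductor-like model of acetonitrile the calculation finds 4.5 kcal/mol, and that leaves 1.4 kcal/mol, outside the margin; the barrier in the gas phase, left as it is, lies 0.7 kcal/mol from the value computed in the conductor-like model of acetonitrile: nearer than the rule's estimate.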